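A: Take the bonds in this reaction: `c1(cc(O[C@H]2[C@H](O)[C@@H](O)[C@H](O)[C@@H](CO)C2)c2c(CCC32C=CC(=O)C=C3)[c:9]1)OC[CH:7]=[CH2:2]>>O1C[CH:7][CH2:2][c:9]2c1cc(c1c2CCC21C=CC(C=C2)=O)O[C@H]1[C@@H]([C@H]([C@@H]([C@H](C1)CO)O)O)O`. C2-C9 forms. C2-C7 falls to a single bond. No bond breaks.

B: What stands on the reacting atoms?

A: C9 is an aromatic carbon with an unpaired electron. Its neighbours are the ring carbon bearing the allyl oxygen and a ring-fusion carbon. C2 is the terminal methylene, and C7 is bonded to the methylene on that oxygen. In the product the unpaired electron stands on C7.

B: And the rest of the molecule?

A: The benzene ring is fused to a five-membered ring with a spiro dienone, and a further oxygen carries a cyclohexane with hydroxy groups. The change drawn is an attack of an aryl radical on an allyl group that makes a six-membered ring.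

B: How far apart are C2 and C9 in the transition state, and what has the double bond done there?

A: The computation gives C2-C9 of length 2.34 Å at the saddle, beside a C2-C7 length of 1.35 Å at the saddle point.

B: And the same bonds on either side of it?

A: We have C2-C7 at 1.32 Å at the reactant end of the path. Opposite it stands C2-C7 at 1.48 Å at the path's product end, with C2-C9 of length 1.51 Å in the path's last minimum.

B: How large is the barrier?

A: For the energies, counting starts at the minimum at the start of the path, in gas-phase electronic energy. The source of energies and coordinates is a neural network potential, OrbMol v2. This step has a 5.6 kcal/mol barrier. The barrier comes from one initial conformer.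

B: And where does the step finish?

A: It comes with a -39.8 kcal/mol reaction energy from one end of the path to the other. The potential imitates ωB97M-V in def2-TZVPD.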